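Five reacting atoms make up the ring in which the bonds change, and the reaction as drawn shows them: `CC(C)/[CH:9]=[S+:5]/[O-:3].FC(F)(F)C[C:4]#[CH:8]>>CC(C)[C@H:9]1[S:5][O:3][CH:8]=[C:4]1CC(F)(F)F`. Going round that ring, the atoms are C9, S5, O3, C8 and C4.

What does each atom bring? C9 carries the isopropyl group and a hydrogen and is bonded to S5; S5 bears the positive formal charge and is bonded to O3, which bears the negative one. C8 is the terminal carbon of the alkyne, and C4 carries the methylene that leads to the trifluoromethyl group. Two bonds form, C9-C4 and O3-C8, and these close the ring. C9-S5 drops to a single bond. C4-C8 is drawn triple on the left and double on the right.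

As drawn, from left to right, this step is a 1,3-dipolar cycloaddition of a sulfine (a thiocarbonyl oxide) to an alkyne. This sulfine has two forms, and this step starts from the one with the larger group on carbon across from the oxygen; its barrier and reaction energy count from that form alone.

One saddle point lies between the two sides. How high is it, and which number is meant by the barrier? A convention has to come first: the setting, unless another is named: electronic energy, ωB97M-V/def2-TZVP//B3LYP-D3(BJ)/def2-SVP, the gas phase, with a barrier measured from the separated molecules. The calculation finds a 22.2 kcal/mol barrier in electronic energy above the separated molecules at ωB97M-V/def2-TZVP//B3LYP-D3(BJ)/def2-SVP in the gas phase.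

What becomes of that number when the bare electronic energy gives way to other kinds of energy? Zero-point energy enters first, and with it the saddle point has a 23.3 kcal/mol barrier in electronic energy with zero-point energy above the separated molecules at ωB97M-V/def2-TZVP//B3LYP-D3(BJ)/def2-SVP in the gas phase. Enthalpy comes next, with a 22.9 kcal/mol barrier in enthalpy above the separated molecules at ωB97M-V/def2-TZVP//B3LYP-D3(BJ)/def2-SVP in the gas phase. Free energy then brings a 35.8 kcal/mol barrier in free energy (harmonic, 1 atm) above the separated molecules at ωB97M-V/def2-TZVP//B3LYP-D3(BJ)/def2-SVP in the gas phase. Handling the low modes differently gives a 37.0 kcal/mol barrier in free energy (low modes after Grimme, 1 atm) above the separated molecules at ωB97M-V/def2-TZVP//B3LYP-D3(BJ)/def2-SVP in the gas phase.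

One choice remains for a free energy. The standard state of a free energy for dissolved species is the fixed concentration at which each species is counted, in place of a fixed gas pressure. With that standard state, the harmonic treatment comes to a 33.9 kcal/mol barrier in free energy (harmonic, 1 M) above the separated molecules at ωB97M-V/def2-TZVP//B3LYP-D3(BJ)/def2-SVP in the gas phase. The low-mode treatment comes to a 35.1 kcal/mol barrier in free energy (low modes after Grimme, 1 M) above the separated molecules at ωB97M-V/def2-TZVP//B3LYP-D3(BJ)/def2-SVP in the gas phase.

How far does the barrier move when the geometries stay and the level of theory changes? The barrier in electronic energy above the separated molecules in the gas phase, always with the saddle point and the minima on both sides as optimised at B3LYP-D3(BJ)/def2-SVP, comes to 11.6 kcal/mol at B3LYP-D3(BJ)/def2-SVP, 12.0 kcal/mol at B3LYP-D3(BJ)/6-31G(d), 17.0 kcal/mol at M06-2X/6-311+G(d,p), 22.5 kcal/mol at M06-2X/def2-TZVP and 22.2 kcal/mol at ωB97M-V/def2-TZVP. Each of these levels can also be held against the level of the geometries themselves. For the first comparison, in electronic energy in the gas phase, the change from B3LYP-D3(BJ)/def2-SVP to B3LYP-D3(BJ)/6-31G(d)//B3LYP-D3(BJ)/def2-SVP moves the barrier, counted from the separated molecules, by 0.4 kcal/mol: the two values count as about the same. For the second, in electronic energy in the gas phase, the change from B3LYP-D3(BJ)/def2-SVP to M06-2X/6-311+G(d,p)//B3LYP-D3(BJ)/def2-SVP raises the barrier, counted from the separated molecules, by 5.4 kcal/mol. For the third, in electronic energy in the gas phase, the change from B3LYP-D3(BJ)/def2-SVP to M06-2X/def2-TZVP//B3LYP-D3(BJ)/def2-SVP raises the barrier, counted from the separated molecules, by 10.9 kcal/mol.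

Where does the step lead once the ring has closed? The step shows a reaction energy that comes to -50.2 kcal/mol in electronic energy between the minima at the two ends of the path at ωB97M-V/def2-TZVP//B3LYP-D3(BJ)/def2-SVP in the gas phase. The path has a reaction energy that comes to -62.1 kcal/mol in electronic energy between the minima at the two ends of the path at B3LYP-D3(BJ)/def2-SVP in the gas phase.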